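The forecaster could see the drawn structures, the bonds that change, the level of theory and the medium; it could see no number of the calculation, neither an energy nor a length nor a charge. The step as drawn is `[CH2:3]=[O+:9][O-:4].Clc1cccc([CH:5]=[CH2:2])c1>>Clc1cccc([C@@H:5]2[O:4][O:9][CH2:3][CH2:2]2)c1`. As drawn, from left to right, this step is a 1,3-dipolar cycloaddition of a carbonyl oxide to an alkene. Partner A is `[CH2:3]=[O+:9][O-:4]`, which bears C3, O4 and O9, and partner B is `[CH2:2]=[CH:5]c1cccc(Cl)c1`, which bears C2 and C5. In the drawing, C3 is the methylene end of the dipole, O9 is its central oxygen with the formal positive charge, and O4 is the terminal oxygen with the formal negative charge. On the other molecule, C2 is the terminal methylene carbon and C5 is the carbon that carries the aryl ring, whose chlorine stands meta to that attachment. Two bonds form, C3-C2 and O4-C5. C3-O9 drops to a single bond, and C2-C5 drops to a single bond as well. The product carries a five-membered ring with two neighbouring oxygen atoms and one aryl group.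

From these structures the forecaster reasoned that the dipole was very reactive, and that its oxygen-oxygen bond was weak. The forecaster judged the step to be strongly exothermic, and it expected a low climb from the complex of the two partners to the transition state. The forecaster concluded that so exothermic a step should have an early transition state, with both forming bonds still long. It reasoned that C5 would best carry developing positive character. The forecaster thought that the aryl ring would keep the alkene nucleophilic at C2, and it pictured C3-C2 as the shorter of the two forming bonds at the transition state. It expected O4-C5 to be the longer one, since the charge on C5 should be more delocalized.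

Turning to the calculation, what follows is electronic energy at M06-2X/def2-TZVP on geometries from B3LYP-D3(BJ)/def2-SVP in the gas phase wherever nothing else is named, with each barrier counted from the complex of the two partners. The orbitals of the separate partners open the account, with the HOMO of partner A at -6.7 eV at B3LYP-D3(BJ)/def2-SVP and the LUMO of partner A at -2.6 eV at B3LYP-D3(BJ)/def2-SVP. On the other side stand the HOMO of partner B at -6.5 eV at B3LYP-D3(BJ)/def2-SVP and the LUMO of partner B at -1.4 eV at B3LYP-D3(BJ)/def2-SVP. Between the two partners, the gap from the HOMO of partner A to the LUMO of partner B at B3LYP-D3(BJ)/def2-SVP, 5.3 eV, is larger than the gap from the HOMO of partner B to the LUMO of partner A at B3LYP-D3(BJ)/def2-SVP, 3.9 eV. How high is the climb from the complex to the saddle point? With the saddle point and the minima on both sides kept as optimised at B3LYP-D3(BJ)/def2-SVP, the barrier in electronic energy above the complex of the two partners in the gas phase comes to 1.2 kcal/mol at B3LYP-D3(BJ)/def2-SVP, 2.4 kcal/mol at M06-2X/6-31G(d), 0.5 kcal/mol at PBE0-D3(BJ)/def2-TZVP, 1.8 kcal/mol at ωB97M-V/def2-TZVP and 2.5 kcal/mol at M06-2X/def2-TZVP. The blind forecast of 6.0 kcal/mol for the barrier in electronic energy above the complex of the two partners at M06-2X/def2-TZVP//B3LYP-D3(BJ)/def2-SVP in the gas phase lies 3.5 kcal/mol over the calculated value. For the step as a whole, the calculation gives a reaction energy in electronic energy between the minima at the two ends of the path at M06-2X/def2-TZVP//B3LYP-D3(BJ)/def2-SVP in the gas phase that comes to -62.8 kcal/mol. What does reaching the saddle point cost each partner? The electronic distortion energy of partner A at B3LYP-D3(BJ)/def2-SVP in the gas phase, 2.2 kcal/mol, is larger than that of partner B, 0.9 kcal/mol. Set against that cost is an electronic interaction energy of -10.6 kcal/mol between the two distorted partners at the transition state at B3LYP-D3(BJ)/def2-SVP in the gas phase.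

Now the geometry of the exo transition state, one forming bond at a time. The optimised structure has a C3-C2 distance of 2.49 Å at the transition state. The forecast of 2.20 Å for C3-C2 is 0.29 Å shorter than the calculated value. The carbon-oxygen contact comes next, with an O4-C5 distance of 2.57 Å. The forecast of 2.40 Å for O4-C5 is 0.17 Å shorter than the calculated value. The path ends with a C3-C2 distance of 1.54 Å at the product end of the path and an O4-C5 distance of 1.43 Å.

Charges are IAO charges and bond orders are Wiberg bond orders in the IAO basis, at B3LYP-D3(BJ)/def2-SVP. The two forming bonds show a C3-C2 bond order of 0.18 at the transition state and an O4-C5 bond order of 0.12. The two bonds drawn double in the reactants show a C3-O9 bond order of 1.46 and a C2-C5 bond order of 1.72. C3-C2 has covered 18% of the way to its product bond order, and O4-C5 has covered 12% of the way to its product bond order. On average the two forming bonds stand at 15% of their change in bond order. The blind forecast that the transition state would be early holds: the saddle point is early.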